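`CC(C)/[CH:5]=[CH:2]/[CH2:6][O:7][C:4](N(C)C)=[S:8]`

The ring in which the bonds change has six atoms, S8, C4, O7, C6, C2 and C5, and it belongs to the step `CC(C)/[CH:5]=[CH:2]/[CH2:6][O:7][C:4](N(C)C)=[S:8]>>CC(C)[C@@H:5]([CH:2]=[CH2:6])[S:8][C:4](N(C)C)=[O:7]`. As drawn, from left to right, this step is a [3,3] rearrangement of an O-allylic thiono compound to the S-allylic thiolo compound, drawn as one step. In the two structures, S8-C5 forms and O7-C6 breaks. C4-O7 rises to a double bond, while S8-C4 drops to a single bond. On the carbon side of the ring, C6-C2 rises to a double bond and C2-C5 drops to a single bond. At the transition state, the ring is a chair.

How high is the saddle point that separates these two structures? And when one saddle point can be quoted in several kinds of energy, and from more than one starting point, which number does the word barrier denote? A convention comes first. Energies are given in electronic energy at ωB97M-V/def2-TZVP//B3LYP-D3(BJ)/def2-SVP in the gas phase and a barrier is counted from the reactant at its lowest located minimum, unless something else is named. On that footing, the calculation places the saddle point at a 32.1 kcal/mol barrier above the reactant at its lowest located minimum, in electronic energy at ωB97M-V/def2-TZVP//B3LYP-D3(BJ)/def2-SVP in the gas phase.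

What happens to this number as further terms enter? Zero-point energy is the vibrational energy that a molecule retains even in its lowest vibrational state. With that term, the step has a 30.4 kcal/mol barrier above the reactant at its lowest located minimum, in electronic energy with zero-point energy at ωB97M-V/def2-TZVP//B3LYP-D3(BJ)/def2-SVP in the gas phase. At B3LYP-D3(BJ)/def2-SVP in the gas phase, electronic energy with zero-point energy in place of electronic energy lowers the barrier, counted from the reactant at its lowest located minimum, by 1.7 kcal/mol. The next kind of energy gives a 30.1 kcal/mol barrier above the reactant at its lowest located minimum, in enthalpy at ωB97M-V/def2-TZVP//B3LYP-D3(BJ)/def2-SVP in the gas phase. At B3LYP-D3(BJ)/def2-SVP in the gas phase, enthalpy in place of electronic energy lowers the barrier, counted from the reactant at its lowest located minimum, by 2.0 kcal/mol.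

Free energy is the following stage of the discussion, and the harmonic treatment places the saddle point at a 32.2 kcal/mol barrier above the reactant at its lowest located minimum, in free energy (harmonic, 1 atm) at ωB97M-V/def2-TZVP//B3LYP-D3(BJ)/def2-SVP in the gas phase. At B3LYP-D3(BJ)/def2-SVP in the gas phase, free energy (harmonic, 1 atm) in place of electronic energy moves the barrier, counted from the reactant at its lowest located minimum, by 0.1 kcal/mol: the two values count as about the same. A separate treatment of the low modes yields a 31.2 kcal/mol barrier above the reactant at its lowest located minimum, in free energy (low modes after Grimme, 1 atm) at ωB97M-V/def2-TZVP//B3LYP-D3(BJ)/def2-SVP in the gas phase. At B3LYP-D3(BJ)/def2-SVP in the gas phase, free energy (low modes after Grimme, 1 atm) in place of electronic energy moves the barrier, counted from the reactant at its lowest located minimum, by 0.9 kcal/mol: the two values count as about the same. The standard state remains to be varied. For the harmonic treatment, the other standard state yields a 32.2 kcal/mol barrier above the reactant at its lowest located minimum, in free energy (harmonic, 1 M) at ωB97M-V/def2-TZVP//B3LYP-D3(BJ)/def2-SVP in the gas phase. For the low-mode treatment, the corresponding entry is a 31.2 kcal/mol barrier above the reactant at its lowest located minimum, in free energy (low modes after Grimme, 1 M) at ωB97M-V/def2-TZVP//B3LYP-D3(BJ)/def2-SVP in the gas phase.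

From where is the count made? The reactant here is a single molecule, and the path has a minimum of its own at the reactant end. Counting from that minimum, the step has a 32.1 kcal/mol barrier above the minimum at the reactant end of the path, in electronic energy at ωB97M-V/def2-TZVP//B3LYP-D3(BJ)/def2-SVP in the gas phase.

Where does the step lead? The path closes with a -3.1 kcal/mol reaction energy between the minima at the two ends of the path, in electronic energy at B3LYP-D3(BJ)/def2-SVP in the gas phase. The step carries a -5.0 kcal/mol reaction energy between the minima at the two ends of the path, in electronic energy at ωB97M-V/def2-TZVP//B3LYP-D3(BJ)/def2-SVP in the gas phase.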